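What has to happen to the bonds in `Fc1ccccc1[C:1]#[N+:2][S-:9].C[Se][CH:3]=[CH2:4]>>C[Se][C@@H:3]1[S:9][N:2]=[C:1](c2ccccc2F)[CH2:4]1`, and how large is the barrier of this step?

Start with the bonds that have to be made: C1-C4 and S9-C3, two new bonds, each joining an atom of one molecule to an atom of the other. As drawn, from left to right, this step is a 1,3-dipolar cycloaddition of a nitrile sulfide to an alkene.

Look at each molecule in turn. The nitrile sulfide `Fc1ccccc1[C:1]#[N+:2][S-:9]` has a chain of three atoms, C1, N2 and S9, with a formal positive charge on N2 and a formal negative charge on S9. C1 carries a phenyl ring, and that ring has a fluorine on the ortho carbon, next to the ring carbon joined to C1. The alkene `[CH2:4]=[CH:3][Se]C` has C3 and C4 in its double bond. C3 bears one hydrogen and a selenium atom, and that selenium carries a methyl group. C4 is the methylene end, with two hydrogens and no other group.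

C1 and S9 are the two ends of the chain, and these are the atoms that take the new bonds. N2 stands between them and gains no new partner. No bond breaks outright in this step. Two multiple bonds change instead: C1-N2, a triple bond as drawn, is a double bond in the product, and C4-C3 drops to a single bond.

The product `C[Se][C@H:3]1[CH2:4][C:1](c2ccccc2F)=[N:2][S:9]1` has one new ring of five atoms, made up of S9, N2, C1, C4 and C3, and it carries no formal charges. C3 is now a stereocentre, drawn as a single enantiomer, and it bears sulfur, selenium and its hydrogen.

B3LYP-D3(BJ)/def2-SVP for energies, geometries and harmonic frequencies alike, ideal gases at 298.15 K and 1 atm each; in this class two molecules meet at the saddle point, and barriers count from the separated molecules. From electronic to Gibbs free energy a barrier adds three changes: zero-point energy, thermal enthalpy, and entropy times minus the temperature. A correction of +13.1 kcal/mol leads from 3.9 kcal/mol in electronic energy to 17.0 kcal/mol in free energy. By itself the entropy term is +12.7 kcal/mol: two molecules that moved freely are one unit at the saddle point, and that motion is now vibration. 491 reactions counted for the class: a median correction of +13.3 kcal/mol, four in five between +12.2 kcal/mol and +14.8 kcal/mol; here it lies inside that range. A margin of 1.5 kcal/mol around the electronic barrier plus 13.3 kcal/mol took in at least four in five of these reactions: keep it for a further reaction. Here: 3.9 kcal/mol plus 13.3 kcal/mol makes 17.2 kcal/mol, against 17.0 kcal/mol computed: 0.2 kcal/mol apart, inside the margin.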